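What is the barrier of the step `[CH:4]#[N+:8][S-:9].CO[CH:6]=[CH2:2]>>CO[C@H:6]1[S:9][N:8]=[CH:4][CH2:2]1`, and what value does it take in each kind of energy, at each level and in each medium? In `[CH:4]#[N+:8][S-:9]`, C4 carries one hydrogen and is triply bonded to N8, which bears a formal positive charge, while S9 on N8 bears a formal negative charge. In `[CH2:2]=[CH:6]OC`, C6 carries the methoxy group and is double-bonded to the methylene end C2. Two bonds form, C4-C2 and S9-C6, and C2-C6 drops to a single bond. The drawn link between C4 and N8 goes from triple to double. The product `CO[C@@H]1CC=NS1` holds a five-membered ring.

The forecaster judged the sulfur-bearing molecule a high-energy, electron-poor dipole and the enol ether electron-rich. It reasoned that the frontier orbital gap should be small and the approach easy. The forecaster expected an early transition state with limited distortion of the dipole. For the overall step, the forecaster reasoned that two new bonds would replace two pi bonds of a high-energy system, so the step should be strongly downhill. It argued that bonds to sulfur would be weaker than their oxygen analogues, so the release of energy should be somewhat tempered.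

For the numbers, unless something else is named, an energy here is an electronic energy at ωB97M-V/def2-TZVP on geometries from B3LYP-D3(BJ)/def2-SVP in the gas phase, and a barrier is counted from the separated molecules. The climb to the saddle point is a barrier in electronic energy above the separated molecules at ωB97M-V/def2-TZVP//B3LYP-D3(BJ)/def2-SVP in the gas phase that comes to 8.0 kcal/mol. On the height of that point, the blind forecast of 10.0 kcal/mol for the barrier in electronic energy above the separated molecules at ωB97M-V/def2-TZVP//B3LYP-D3(BJ)/def2-SVP in the gas phase came out 2.0 kcal/mol too high, which counts as a hit. For the whole step the calculation finds a reaction energy of -52.0 kcal/mol in electronic energy between the separate, relaxed molecules of the two sides at ωB97M-V/def2-TZVP//B3LYP-D3(BJ)/def2-SVP in the gas phase. The blind forecast of -45.0 kcal/mol for the reaction energy in electronic energy between the separate, relaxed molecules of the two sides at ωB97M-V/def2-TZVP//B3LYP-D3(BJ)/def2-SVP in the gas phase came out 7.0 kcal/mol too high.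

Zero-point energy is the vibrational energy that a molecule keeps even at absolute zero. Including this term brings a barrier in electronic energy with zero-point energy above the separated molecules at ωB97M-V/def2-TZVP//B3LYP-D3(BJ)/def2-SVP in the gas phase that comes to 9.0 kcal/mol. Thermal corrections then lead to a barrier in enthalpy above the separated molecules at ωB97M-V/def2-TZVP//B3LYP-D3(BJ)/def2-SVP in the gas phase that comes to 8.3 kcal/mol. Free energy opens with a barrier in free energy (harmonic, 1 atm) above the separated molecules at ωB97M-V/def2-TZVP//B3LYP-D3(BJ)/def2-SVP in the gas phase that comes to 19.1 kcal/mol. The treatment of the low modes leads to a barrier in free energy (low modes after Grimme, 1 atm) above the separated molecules at ωB97M-V/def2-TZVP//B3LYP-D3(BJ)/def2-SVP in the gas phase that comes to 19.4 kcal/mol. A change of standard state brings a barrier in free energy (harmonic, 1 M) above the separated molecules at ωB97M-V/def2-TZVP//B3LYP-D3(BJ)/def2-SVP in the gas phase that comes to 17.2 kcal/mol. Both choices at once yield a barrier in free energy (low modes after Grimme, 1 M) above the separated molecules at ωB97M-V/def2-TZVP//B3LYP-D3(BJ)/def2-SVP in the gas phase that comes to 17.5 kcal/mol.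

Turning to the level of theory, keeping the structures of the saddle point and of the minima on both sides as B3LYP-D3(BJ)/def2-SVP gave them, the barrier in electronic energy above the separated molecules in the gas phase is 2.6 kcal/mol at B3LYP-D3(BJ)/def2-SVP, 4.5 kcal/mol at B3LYP-D3(BJ)/def2-TZVP, 8.6 kcal/mol at M06-2X/def2-TZVP, 8.2 kcal/mol at ωB97X-D/def2-TZVP and 8.0 kcal/mol at ωB97M-V/def2-TZVP. Staying with the same functional, set against B3LYP-D3(BJ)/def2-SVP, B3LYP-D3(BJ)/def2-TZVP//B3LYP-D3(BJ)/def2-SVP raises the barrier, counted from the separated molecules, by 1.9 kcal/mol, both in electronic energy in the gas phase. A change of functional gives two other cases: set against B3LYP-D3(BJ)/def2-SVP, M06-2X/def2-TZVP//B3LYP-D3(BJ)/def2-SVP raises the barrier, counted from the separated molecules, by 6.0 kcal/mol, both in electronic energy in the gas phase, and set against B3LYP-D3(BJ)/def2-SVP, ωB97X-D/def2-TZVP//B3LYP-D3(BJ)/def2-SVP raises the barrier, counted from the separated molecules, by 5.7 kcal/mol, both in electronic energy in the gas phase.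

Last comes the medium, with one solvent taken in two continuum models: going from the gas phase to a conductor-like polarizable continuum model of acetonitrile at B3LYP-D3(BJ)/def2-SVP, in electronic energy, raises the barrier, counted from the separated molecules, by 1.8 kcal/mol, and going from the gas phase to the SMD (solvation model based on density) continuum model of acetonitrile at B3LYP-D3(BJ)/def2-SVP, in electronic energy, raises the barrier, counted from the separated molecules, by 1.5 kcal/mol. For the second solvent, going from the gas phase to a conductor-like polarizable continuum model of toluene at B3LYP-D3(BJ)/def2-SVP, in electronic energy, moves the barrier, counted from the separated molecules, by 0.9 kcal/mol, which counts as about the same, and going from the gas phase to the SMD (solvation model based on density) continuum model of toluene at B3LYP-D3(BJ)/def2-SVP, in electronic energy, moves the barrier, counted from the separated molecules, by 0.9 kcal/mol, which counts as about the same.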